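Let us put the step on the board, `CC(C)(C)O/[CH:7]=[CH:6]/[CH2:4][O:1][C:9](C)=[NH:2]>>CC(C)(C)O[C@H:7]([NH:2][C:9](C)=[O:1])[CH:6]=[CH2:4]`, and name its bonds: N2-C7 has to form and O1-C4 has to break.

As drawn, from left to right, this step is a [3,3]-sigmatropic rearrangement of an allylic imidate to an amide (the Overman type).

Now we read the rest off the drawing. In the reactant, N2 is double-bonded to C9, and O1 links C9 to C4, while C7 carries the tert-butoxy group and is double-bonded to C6. On the product side, C9-O1 rises to a double bond and N2-C9 drops to a single bond. Along the carbon chain, C4-C6 rises to a double bond and C6-C7 drops to a single bond. C7 ends up holding the tert-butoxy group and N2. At the saddle point the reacting atoms N2, C9, O1, C4, C6 and C7 form a ring of six atoms, a chair.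

How high is that saddle point? From where do we count it, and what happens to the number when we change the level? We need a convention on the board: what follows is electronic energy at ωB97M-V/def2-TZVP on geometries from B3LYP-D3(BJ)/def2-SVP in the gas phase, with each barrier counted from the reactant at its lowest located minimum, wherever nothing else is named.

For our saddle point the calculation gives a barrier that comes to 37.9 kcal/mol in electronic energy above the reactant at its lowest located minimum at ωB97M-V/def2-TZVP//B3LYP-D3(BJ)/def2-SVP in the gas phase.

The minimum at the reactant end of the path is a starting point of its own. Counted from there, we write down a barrier that comes to 36.1 kcal/mol in electronic energy above the minimum at the reactant end of the path at ωB97M-V/def2-TZVP//B3LYP-D3(BJ)/def2-SVP in the gas phase.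

Next we keep the structures and change only the level. With the saddle point and the minima on both sides kept as optimised at B3LYP-D3(BJ)/def2-SVP, the barrier in electronic energy above the reactant at its lowest located minimum in the gas phase comes to 31.6 kcal/mol at B3LYP-D3(BJ)/def2-SVP, 31.4 kcal/mol at B3LYP-D3(BJ)/def2-TZVP, 38.2 kcal/mol at ωB97X-D/def2-SVP and 37.9 kcal/mol at ωB97M-V/def2-TZVP.

Set against the level of the geometries, what does each change do? We take the basis set alone: going from B3LYP-D3(BJ)/def2-SVP to B3LYP-D3(BJ)/def2-TZVP//B3LYP-D3(BJ)/def2-SVP, in electronic energy in the gas phase, moves the barrier, counted from the reactant at its lowest located minimum, by 0.2 kcal/mol: the two values count as about the same. Then we take the other functional on the original basis set: going from B3LYP-D3(BJ)/def2-SVP to ωB97X-D/def2-SVP//B3LYP-D3(BJ)/def2-SVP, in electronic energy in the gas phase, raises the barrier, counted from the reactant at its lowest located minimum, by 6.6 kcal/mol.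

Where does the step lead? The path closes with a reaction energy of -10.7 kcal/mol in electronic energy between the minima at the two ends of the path at ωB97M-V/def2-TZVP//B3LYP-D3(BJ)/def2-SVP in the gas phase. The step also shows a reaction energy of -12.1 kcal/mol in electronic energy between the minima at the two ends of the path at B3LYP-D3(BJ)/def2-SVP in the gas phase.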